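`CC[N:6]=[N+:5]=[N-:3].N#C[C:2]#[C:1]C#N>>CC[n:6]1[n:5][n:3][c:1](C#N)[c:2]1C#N`

`Clc1ccc([N:6]=[N+:5]=[N-:3])cc1.N#C[C:2]#[C:1]C#N>>N#C[c:2]1[n:6](-c2ccc(Cl)cc2)[n:5][n:3][c:1]1C#N`

As drawn, from left to right, either reaction is a 1,3-dipolar cycloaddition of an azide to an alkyne.

One thing separates the two drawings: the group on N6, an ethyl chain in the ethyl member and a chlorine-bearing benzene ring in the 4-chlorophenyl member. In that member the chlorine stands on the ring carbon opposite the one bonded to N6. Each azide is a chain of three nitrogens, N6, N5 and N3. N6 carries the group, N5 in the middle bears the formal positive charge, and N3 at the end bears the formal negative charge. The partner in both members is one and the same alkyne: C1 and C2 are joined by a triple bond, and each of these two carbons carries a cyano group. Two bonds form in both members: N6-C2 and N3-C1. No bond breaks as drawn. The changed group sits directly on N6, an atom that gains a bond. Its attached atom is a methylene carbon in the ethyl member and a ring carbon in the 4-chlorophenyl member. Each product holds a five-membered ring of three nitrogens and two carbons. Going round that ring, the atoms run N6, N5, N3, C1, C2 and back to N6. The cyano groups stand on C1 and C2, and N6 keeps its ethyl or 4-chlorophenyl group.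

A gap is called only where it is larger than 1.0 kcal/mol; all barriers here are electronic energies in the gas phase; either member's barrier starts from the separated molecules; one set of geometries, from B3LYP-D3(BJ)/def2-SVP, serves both levels.

The ethyl member comes to a barrier of 9.6 kcal/mol at B3LYP-D3(BJ)/def2-SVP, the 4-chlorophenyl member to one of 12.7 kcal/mol; between the two lies a gap of 3.1 kcal/mol, the ethyl member being the lower.

At B3LYP-D3(BJ)/def2-TZVP the barrier is 12.7 kcal/mol for the ethyl member and 15.3 kcal/mol for the 4-chlorophenyl member, a gap of 2.6 kcal/mol with the ethyl member as the lower.

Between B3LYP-D3(BJ)/def2-SVP and B3LYP-D3(BJ)/def2-TZVP the two barriers move by +3.1 kcal/mol (the ethyl member) and +2.6 kcal/mol (the 4-chlorophenyl member); the gap, the 4-chlorophenyl member's barrier less the ethyl member's, goes from +3.1 kcal/mol to +2.6 kcal/mol: a move of 0.5 kcal/mol.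

Among 697 counted pairs that 504 reactions of the class form, 3.9 kcal/mol is the median size of a barrier's move and 0.3 kcal/mol that of a gap's; eight of ten gaps move by 0.7 kcal/mol or less; the order that is called at B3LYP-D3(BJ)/def2-SVP, in 370 pairs, stands at B3LYP-D3(BJ)/def2-TZVP in 296, is turned round in 1 and is too close to call in 73; this pair is among those counted.

With a further pair of the class in view, carry the gap over from B3LYP-D3(BJ)/def2-SVP to B3LYP-D3(BJ)/def2-TZVP unchanged and allow 0.7 kcal/mol, which covers eight cases of ten; against a gap's 0.3 kcal/mol, a barrier's own median move is 3.9 kcal/mol: twice as much or more; what is counted is what the change of level does to a pair's gap, not the error of either level.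

With 0.5 kcal/mol, the move of this pair's gap lies within the allowance of 0.7 kcal/mol; the order of the two holds, with the ethyl member the lower at B3LYP-D3(BJ)/def2-SVP as at B3LYP-D3(BJ)/def2-TZVP.

How often such an estimate holds was counted on some computed cases of the class; for further cases it may hold less often.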